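Both reactions join an azide to the same alkyne, `c1coc([C:1]#[CH:6])c1`, whose C1 carries the furan ring and whose C6 is the terminal carbon. For the methylsulfonyl member the reaction as drawn is `CS(=O)(=O)[N:2]=[N+:3]=[N-:5].c1coc([C:1]#[CH:6])c1>>CS(=O)(=O)[n:2]1[n:3][n:5][c:1](-c2ccco2)[cH:6]1`, and the methoxymethyl member differs from it in the group on N2 alone. Two bonds form in each case, N2-C6 and N5-C1. The product in each case holds a five-membered ring of three nitrogens and two carbons. The change sits directly on a reacting atom: N2 is one of the two nitrogens that take up a new bond. One azide is `CS(=O)(=O)[N:2]=[N+:3]=[N-:5]`, with sulfur bound to N2, and the other is `COC[N:2]=[N+:3]=[N-:5]`, with a methylene carbon bound to N2.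

What does this exchange do to the barrier? Does it touch the new bond at N2, the one at N5, or both? What happens to the charge on the reacting atoms?

For the energies, what follows is electronic energy at ωB97M-V/def2-TZVP on geometries from B3LYP-D3(BJ)/def2-SVP in the gas phase, with each barrier counted from the separated molecules, wherever nothing else is named. In the calculation, going from the methylsulfonyl member to the methoxymethyl member lowers the barrier in electronic energy above the separated molecules at ωB97M-V/def2-TZVP//B3LYP-D3(BJ)/def2-SVP in the gas phase by 1.2 kcal/mol, from 19.0 kcal/mol to 17.8 kcal/mol. For comparison, the barrier in electronic energy above the separated molecules at B3LYP-D3(BJ)/def2-SVP in the gas phase for the methylsulfonyl member, 13.1 kcal/mol, and that for the methoxymethyl member, 12.2 kcal/mol, are about the same.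

For the two transition states, by bond order is meant the Wiberg bond order in the IAO basis, by charge the IAO charge, at B3LYP-D3(BJ)/def2-SVP. The transition state is early in both members. The group stands on N2, and the distance from N2 to C6 is the one to ask about, beside N5-C1 at the other end of the azide. How long are the two new bonds? N2-C6 at the transition state of the methylsulfonyl member, 2.16 Å, is shorter than N5-C1, 2.24 Å, and N2-C6 at the transition state of the methoxymethyl member, 2.15 Å, is shorter than N5-C1, 2.27 Å. How does the bond at N2 compare across the pair? The two members are about the same in the N2-C6 distance and the charge on C1, all at the transition state. How far has each new bond come within its own transition state? N2-C6 and N5-C1 are about equally far along at the transition state of the methylsulfonyl member, and N2-C6 and N5-C1 are about equally far along at the transition state of the methoxymethyl member. The step ends in `CS(=O)(=O)n1cc(-c2ccco2)nn1` or `COCn1cc(-c2ccco2)nn1`, and the reaction energy in electronic energy between the separate, relaxed molecules of the two sides at ωB97M-V/def2-TZVP//B3LYP-D3(BJ)/def2-SVP in the gas phase for the methoxymethyl member, -76.3 kcal/mol, is lower than that for the methylsulfonyl member, -67.7 kcal/mol.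

Charge on the reacting atoms is the remaining question. At the substituted nitrogen, the charge on N2 at the transition state of the methylsulfonyl member, -0.45 e, is more negative than that at the transition state of the methoxymethyl member, -0.22 e. At the terminal carbon of the alkyne, the charge on C6 at the transition state of the methoxymethyl member, -0.19 e, is more negative than that at the transition state of the methylsulfonyl member, -0.16 e. At the terminal nitrogen of the azide, the charge on N5 at the transition state of the methoxymethyl member, -0.15 e, is more negative than that at the transition state of the methylsulfonyl member, -0.10 e. Does the charge on N5 go along with the barrier in this pair? In this pair the lower barrier in electronic energy above the separated molecules at ωB97M-V/def2-TZVP//B3LYP-D3(BJ)/def2-SVP in the gas phase goes with the more negative charge on N5 at the transition state.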